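Read from the left side of `c1coc(S[C:6]([O:4][CH2:3][CH:1]=[CH2:8])=[S:7])n1>>c1coc(S[C:6](=[O:4])[S:7][CH2:8][CH:1]=[CH2:3])n1`, C6 carries the thiocarbonyl sulfur S7, the oxygen O4 and a second sulfur that links it to an oxazole ring. O4 bears an allyl chain through C3, and C1 joins C3 to the terminal alkene carbon C8. The new S7-C8 bond forms and O4-C3 breaks. C1-C8 drops to a single bond and C3-C1 rises to a double bond; S7-C6 drops to a single bond and C6-O4 rises to a double bond. As drawn, from left to right, this step is a concerted [3,3] rearrangement of an O-allylic thiono compound to the S-allylic thiolo compound. The atoms S7, C6, O4, C3, C1 and C8 make a ring of six atoms, a chair at the transition state.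

From the structures alone, the forecaster reasoned that the thiocarbonyl was weak and that the carbonyl was far stronger. It thought that swapping a carbon-oxygen single bond for a carbon-sulfur single bond would offset this gain only in part. The forecaster argued that a carbonyl flanked by two sulfur atoms should be very stable. It concluded that the reaction should run strongly downhill. For the climb, the forecaster reasoned that large, polarizable sulfur would bond to C8 at long distance. It expected the allylic position and the thiocarbonyl to weaken the O4-C3 bond. The forecaster judged that the heteroaryl thio group should make the thiocarbonyl more electrophilic and ease the step.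

Turning to numbers, energies are given in electronic energy at ωB97M-V/def2-TZVP//B3LYP-D3(BJ)/def2-SVP in the gas phase, unless something else is named, and a barrier is counted from the reactant at its lowest located minimum. The calculation gives a barrier in electronic energy above the reactant at its lowest located minimum at ωB97M-V/def2-TZVP//B3LYP-D3(BJ)/def2-SVP in the gas phase that comes to 27.4 kcal/mol. The blind forecast of 25.0 kcal/mol for the barrier in electronic energy above the reactant at its lowest located minimum at ωB97M-V/def2-TZVP//B3LYP-D3(BJ)/def2-SVP in the gas phase came out 2.4 kcal/mol too low.

Zero-point energy is the vibrational energy that every molecule retains even at absolute zero. The next entry is a barrier in electronic energy with zero-point energy above the reactant at its lowest located minimum at ωB97M-V/def2-TZVP//B3LYP-D3(BJ)/def2-SVP in the gas phase that comes to 26.2 kcal/mol. Thermal terms come in with a barrier in enthalpy above the reactant at its lowest located minimum at ωB97M-V/def2-TZVP//B3LYP-D3(BJ)/def2-SVP in the gas phase that comes to 25.9 kcal/mol. The free-energy count opens with a barrier in free energy (harmonic, 1 atm) above the reactant at its lowest located minimum at ωB97M-V/def2-TZVP//B3LYP-D3(BJ)/def2-SVP in the gas phase that comes to 27.4 kcal/mol. The low modes bring a barrier in free energy (low modes after Grimme, 1 atm) above the reactant at its lowest located minimum at ωB97M-V/def2-TZVP//B3LYP-D3(BJ)/def2-SVP in the gas phase that comes to 26.9 kcal/mol. A change of standard state brings a barrier in free energy (harmonic, 1 M) above the reactant at its lowest located minimum at ωB97M-V/def2-TZVP//B3LYP-D3(BJ)/def2-SVP in the gas phase that comes to 27.4 kcal/mol. With both choices in place, the figure is a barrier in free energy (low modes after Grimme, 1 M) above the reactant at its lowest located minimum at ωB97M-V/def2-TZVP//B3LYP-D3(BJ)/def2-SVP in the gas phase that comes to 26.9 kcal/mol.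

The count has a second starting point. That zero yields a barrier in electronic energy above the minimum at the reactant end of the path at ωB97M-V/def2-TZVP//B3LYP-D3(BJ)/def2-SVP in the gas phase that comes to 26.2 kcal/mol.

The step leads to `C=CCSC(=O)Sc1ncco1`. The path has a -11.9 kcal/mol reaction energy in electronic energy between the minima at the two ends of the path at ωB97M-V/def2-TZVP//B3LYP-D3(BJ)/def2-SVP in the gas phase. The calculation also finds a -10.7 kcal/mol reaction energy in electronic energy between the minima at the two ends of the path at B3LYP-D3(BJ)/def2-SVP in the gas phase. The step shows a -13.7 kcal/mol reaction energy in electronic energy between the separate, relaxed molecules of the two sides at ωB97M-V/def2-TZVP//B3LYP-D3(BJ)/def2-SVP in the gas phase. The blind forecast of -15.0 kcal/mol for the reaction energy in electronic energy between the separate, relaxed molecules of the two sides at ωB97M-V/def2-TZVP//B3LYP-D3(BJ)/def2-SVP in the gas phase came out 1.3 kcal/mol too low, which counts as a hit.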